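`CCC[CH-:4][S@+:3](C)[CH:9](C)[CH3:6]`

The ylide carbon C4 bears a propyl chain, one hydrogen and a formal negative charge, and it is bonded to S3, a sulfur with a formal positive charge. S3 also carries a methyl group and the isopropyl carbon C9, whose two methyl groups include C6, the carbon that holds H6. The reaction as drawn is `CCC[CH-:4][S@+:3](C)[CH:9](C)[CH3:6]>>CCC[CH2:4][S:3]C.C[CH:9]=[CH2:6]`. As drawn, from left to right, this step is an alpha',beta elimination of a free sulfonium ylide over five centres, the ylide carbon taking the beta hydrogen, giving an alkene and a sulfide. In the drawing, H6-C4 forms, H6-C6 breaks and C9-S3 breaks, while C6-C9 rises to a double bond.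

The forecaster pictured the hydrogen transfer and the cleavage of C9-S3 as one concerted motion. The forecaster reasoned that a carbanion is a stronger base than an oxygen and that this should make the abstraction of H6 easier. The forecaster judged that the propyl chain would stabilise the charge on C4 only weakly. The forecaster assumed that the cyclic arrangement would let H6 approach C4 in a nearly straight line. It expected a barrier below those of related eliminations with an oxygen base. For the overall energy, the forecaster reasoned that a strong carbon-hydrogen bond and a pi bond should repay the loss of a weak carbon-sulfur bond and an ordinary carbon-hydrogen bond. It expected two neutral closed-shell products to lie downhill of a charge-separated reactant.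

For the numbers that follow, unless something else is named, barriers are counted from the reactant at its lowest located minimum and given in electronic energy, in the gas phase, at ωB97M-V/def2-TZVP//B3LYP-D3(BJ)/def2-SVP. The calculation finds a barrier that comes to 18.7 kcal/mol in electronic energy above the reactant at its lowest located minimum at ωB97M-V/def2-TZVP//B3LYP-D3(BJ)/def2-SVP in the gas phase. The blind forecast of 18.0 kcal/mol for the barrier in electronic energy above the reactant at its lowest located minimum at ωB97M-V/def2-TZVP//B3LYP-D3(BJ)/def2-SVP in the gas phase turned out 0.7 kcal/mol too low, which counts as a hit. A second starting point gives a barrier that comes to 18.6 kcal/mol in electronic energy above the minimum at the reactant end of the path at ωB97M-V/def2-TZVP//B3LYP-D3(BJ)/def2-SVP in the gas phase.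

Turning to the method, level after level on the same structures (the saddle point and the minima on both sides, from B3LYP-D3(BJ)/def2-SVP), the barrier in electronic energy above the reactant at its lowest located minimum in the gas phase reads 9.3 kcal/mol at B3LYP-D3(BJ)/def2-SVP, 10.8 kcal/mol at PBE0-D3(BJ)/def2-SVP, 14.7 kcal/mol at PBE0-D3(BJ)/def2-TZVP, 18.4 kcal/mol at ωB97X-D/def2-TZVP and 18.7 kcal/mol at ωB97M-V/def2-TZVP. Measured against the level of the geometries, in electronic energy in the gas phase, the change from B3LYP-D3(BJ)/def2-SVP to PBE0-D3(BJ)/def2-SVP//B3LYP-D3(BJ)/def2-SVP raises the barrier, counted from the reactant at its lowest located minimum, by 1.5 kcal/mol. Next, in electronic energy in the gas phase, the change from B3LYP-D3(BJ)/def2-SVP to PBE0-D3(BJ)/def2-TZVP//B3LYP-D3(BJ)/def2-SVP raises the barrier, counted from the reactant at its lowest located minimum, by 5.4 kcal/mol. In the same comparison, in electronic energy in the gas phase, the change from B3LYP-D3(BJ)/def2-SVP to ωB97X-D/def2-TZVP//B3LYP-D3(BJ)/def2-SVP raises the barrier, counted from the reactant at its lowest located minimum, by 9.1 kcal/mol.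

Continuum models come last: at B3LYP-D3(BJ)/def2-SVP, in electronic energy, a conductor-like polarizable continuum model of acetonitrile in place of the gas phase moves the barrier, counted from the reactant at its lowest located minimum, by 0.9 kcal/mol: the two values count as about the same, and at B3LYP-D3(BJ)/def2-SVP, in electronic energy, the SMD (solvation model based on density) continuum model of acetonitrile in place of the gas phase moves the barrier, counted from the reactant at its lowest located minimum, by 0.8 kcal/mol: the two values count as about the same. The remaining two complete the comparison: at B3LYP-D3(BJ)/def2-SVP, in electronic energy, a conductor-like polarizable continuum model of toluene in place of the gas phase moves the barrier, counted from the reactant at its lowest located minimum, by 0.4 kcal/mol: the two values count as about the same, and at B3LYP-D3(BJ)/def2-SVP, in electronic energy, the SMD (solvation model based on density) continuum model of toluene in place of the gas phase moves the barrier, counted from the reactant at its lowest located minimum, by 0.1 kcal/mol: the two values count as about the same.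

The step leads to sulfide and alkene. The path ends with a reaction energy that comes to -32.5 kcal/mol in electronic energy between the minima at the two ends of the path at ωB97M-V/def2-TZVP//B3LYP-D3(BJ)/def2-SVP in the gas phase. The geometry level gives a reaction energy that comes to -35.9 kcal/mol in electronic energy between the minima at the two ends of the path at B3LYP-D3(BJ)/def2-SVP in the gas phase. The separated products give a reaction energy that comes to -29.3 kcal/mol in electronic energy between the separate, relaxed molecules of the two sides at ωB97M-V/def2-TZVP//B3LYP-D3(BJ)/def2-SVP in the gas phase. The blind forecast of -32.0 kcal/mol for the reaction energy in electronic energy between the separate, relaxed molecules of the two sides at ωB97M-V/def2-TZVP//B3LYP-D3(BJ)/def2-SVP in the gas phase turned out 2.7 kcal/mol too low.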